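`CC(=O)[O:1][C@@H:4]1[C@@H:3]([NH:5]C(=O)c2ccc(C)cc2)[C@@H:7]([OH:10])[C@@H:8]([CH2:2]O)[O:13][C@H:9]1[S:12][CH3:6]`

An acetate on O1, a methylbenzoyl amide on N5, a hydroxyl at O10-H10, a hydroxymethyl starting at C2 and a methylthio group through S12 all hang directly off the moving ring, whose atoms run C9-C4-C3-C7-C8-O13. Here is the whole sugar:

`CC(=O)[O:1][C@@H:4]1[C@@H:3]([NH:5]C(=O)c2ccc(C)cc2)[C@@H:7]([OH:10])[C@@H:8]([CH2:2]O)[O:13][C@H:9]1[S:12][CH3:6]`

No bond forms or breaks: this is a tetrahydropyran ring moving out of its chair. Reading round the drawing, O13 is the only ring atom that isn't carbon, and C9 carries both O13 and S12. The neural network potential OrbMol v2 supplied both geometries and energies. In the chair, S12 on C9 is equatorial, O1 on C4 is equatorial, N5 on C3 is equatorial, O10 on C7 is axial and C2 on C8 is equatorial. The amide and the acetate are neighbours on C3 and C4, while the hydroxymethyl and the methylthio group flank O13.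

The forecaster reasoned that leaving this chair had to push several large groups towards flagpole or eclipsed positions, with the amide on N5 and the acetate on O1 squeezed or pulled apart as the C4-C3 torsion opened up. It thought the hydroxymethyl on C8 and the methylthio group on C9 could meet across a boat, though the long carbon-sulfur bonds seemed to soften that contact. Against this cost it counted some returns: S12 going pseudoaxial could recover a little through overlap with a lone pair on O13, and the axial O10 going pseudoequatorial could relieve its contacts. It then turned to hydrogen bonds in the gas phase, where O10-H10 already reached the hydroxymethyl oxygen or the amide carbonyl in the chair and a twist form could offer new partners such as the acetate or the sulfur. That pushed its end point below what a bare ring would give. For the barrier it took the cost of a substituted pyranose half-chair as its yardstick, and it placed the twist-boat at a moderate height above the chair.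

Now the calculation, followed along the path from the chair. The two minima are a chair and a boat-like form. The group joined through S12-C9 turns as well. The group joined through C7-O10 turns as well. In the chair the ring's puckering amplitude is 0.57 Å, at the top 0.56 Å, in the boat-like form 0.71 Å. Values are gas-phase electronic energy, counted from the starting minimum, unless noted. The path takes a climb of 6.2 kcal/mol in electronic energy to the saddle point. A single starting conformer underlies the barrier. Thermal corrections turn that climb into a barrier of 6.6 kcal/mol in free energy at 298 K, low modes treated after Grimme. The second minimum sits 4.0 kcal/mol above the first in electronic energy. That leaves a barrier of 2.2 kcal/mol in electronic energy for the way back. The free energy of the step at 298 K comes to 5.5 kcal/mol. The potential imitates ωB97M-V/def2-TZVPD. Now the scorecard for the forecast. For the barrier in electronic energy the guess stood at 9.5 kcal/mol, 3.3 kcal/mol too high. The guess of 5.0 kcal/mol for end minus start in electronic energy turned out 1.0 kcal/mol too high. Margin notes for this sugar come last. Whether this chair is the lower of the two was not computed. Other ways out of this chair, and the other chair, were not computed.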